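`N[N:4]=[CH2:7].N[CH:1]=[O:8]`

An amino group stands on a reacting atom in each molecule of the step, on N4 in one and on C1 in the other: `N[N:4]=[CH2:7].N[CH:1]=[O:8]>>N[N:4]1[CH:1](N)[O:8][CH2:7]1`. The bonds that change in this step: a carbon-nitrogen bond forms, a carbon-oxygen bond forms, a carbon-nitrogen double bond becomes a single bond and a carbon-oxygen double bond becomes a single bond; the members of its class, steps that start from two molecules, drawn from a public data set and recomputed here, share this pattern. The sorting looks at the changing bonds and at which of them share an atom, at nothing beyond in the molecules; the members hold up to 9 non-hydrogen atoms. The molecule with N4 is the hydrazone of formaldehyde: its C7 is a methylene end bearing two hydrogens and double-bonded to N4, and the amino group is tied to N4 by a nitrogen-nitrogen single bond. The molecule with C1 is formamide: C1 bears one hydrogen and the amino group and is double-bonded to O8, which bears no further atom. Both molecules are neutral as drawn, and each amino nitrogen bears two hydrogens. A new bond joins N4 of the hydrazone to C1 of formamide: N4-C1 forms. A second new bond joins the methylene carbon C7 to the oxygen O8: C7-O8 forms. In the same step C1-O8 drops to a single bond and C7-N4 drops to a single bond. At the saddle point the reacting atoms form a ring of four atoms. The product `N[CH:1]1[O:8][CH2:7][N:4]1N` is new in its saturated ring of N4, C1, O8 and C7, all joined by single bonds: C1 now bears an amino group and a hydrogen, C7 bears two hydrogens, N4 bears the amino group outside the ring, and O8 bears nothing outside it. In this class two molecules meet at the saddle point; its barriers here are measured from the separated molecules, at B3LYP-D3(BJ)/def2-SVP, on that level's own geometries and harmonic frequencies, each gas ideal at 1 atm, 298.15 K. Zero-point energy, thermal enthalpy and entropy all change on the way up; the first two changes, and minus the temperature times the third, make the electronic barrier a free energy of activation. This step's barrier: 52.9 kcal/mol in electronic energy, 66.9 kcal/mol in free energy; the correction is +14.0 kcal/mol. At the saddle point the two partners travel and tumble as one body; the free motion that is lost shows in the entropy term, +13.0 kcal/mol by itself. Four in five of 46 counted steps of the class show a correction from +12.8 kcal/mol to +15.1 kcal/mol, median +14.1 kcal/mol; this step's correction lies inside that range. The rule to carry over: electronic barrier plus 14.1 kcal/mol gives the barrier in free energy, within 1.3 kcal/mol for at least four in five counted steps. 52.9 kcal/mol plus 14.1 kcal/mol makes 67.0 kcal/mol; computed: 66.9 kcal/mol; the gap, 0.1 kcal/mol, lies inside the margin.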